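Start with what sits around the reacting atoms. In the sulfide `CC[S:9]CC(C)=O`, S9 carries an ethyl group on one side and, on the other, a methylene that leads to a ketone. In the peracid `FC(F)(F)[C:3](=[O:1])[O:7][OH:4]`, C3 carries a trifluoromethyl group, a doubly bonded O1 and the singly bonded O7; O7 is joined to O4, and O4 carries H4. The step as drawn is `CC[S:9]CC(C)=O.FC(F)(F)[C:3](=[O:1])[O:7][OH:4]>>CC[S@@:9](CC(C)=O)=[O:4].FC(F)(F)[C:3]([OH:1])=[O:7]`. S9-O4 and H4-O1 form, while O4-H4 and O4-O7 break. In the acid that leaves, C3-O1 drops to a single bond and O7-C3 rises to a double bond.

As drawn, from left to right, this step is an oxidation of a sulfide or thiophene at sulfur by a peracid.

The barrier is computed for the neutral sulfide and the neutral peracid in the gas phase, so it gives no rate, and this step alone does not show how a sulfide compares with its sulfoxide.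

From these structures alone, a forecaster had several things to weigh. The forecaster reasoned that the trifluoromethyl group should make the peracid a strong oxidant. It also reasoned that the ketone should slightly temper the sulfur. The forecaster concluded that the barrier should be lower than for an unsubstituted peracid. The forecaster thought that O4-O7 would be essentially decided at the transition state, and that H4-O1 would be completed only after it, so O4-O7 should change first. The forecaster reasoned that a strongly exothermic oxidation with a good leaving acid should have an early transition state. It pictured a smooth descent through one transition state with no hidden intermediate, so the path should run in one stage.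

Now for the calculation. What follows is electronic energy at B3LYP-D3(BJ)/def2-SVP in the gas phase, with each barrier counted from the complex of the two partners, wherever nothing else is named. The bond orders are of Wiberg's kind, in the IAO basis.

Watch S9, O4 and H4 on the way up: once 1% of the stretch of the path in which the bonds change lies behind, the electronic energy at B3LYP-D3(BJ)/def2-SVP in the gas phase has come to 9.6 kcal/mol above the complex of the two partners; S9-O4 measures 2.55 Å (bond order 0.13), H4-O1 measures 1.90 Å (0.06), O4-H4 measures 0.99 Å (0.77), O4-O7 measures 1.52 Å (0.84).

Where does the transition state lie? The transition state is reached at 20% of the stretch of the path in which the bonds change.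

For this transition state, the calculation gives a 16.4 kcal/mol barrier at ωB97M-V/def2-TZVP//B3LYP-D3(BJ)/def2-SVP in the gas phase, in electronic energy, above the complex of the two partners. The path itself has an 11.3 kcal/mol barrier at B3LYP-D3(BJ)/def2-SVP in the gas phase, in electronic energy, above the complex of the two partners. The blind forecast of 14.0 kcal/mol for the barrier in electronic energy above the complex of the two partners at B3LYP-D3(BJ)/def2-SVP in the gas phase proved 2.7 kcal/mol too high.

How far have the four bonds come at that point? The blind forecast that the transition state would be early holds: the four forming and breaking bonds have made 16% of their change in bond order at the transition state, on average: by that measure (under 40% early, over 60% late) it is early; where it lies on the way, in per cent of the stretch, is another measure. Compared bond by bond, O4-O7 is further along than O4-H4 at the transition state, and S9-O4 is further along than O4-H4 at the transition state.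

Do the bonds change together or one after the other? The blind forecast that O4-O7 would change before H4-O1 along the path holds: along the path H4-O1 lags behind O4-O7. For the bonds that carry the oxygen across, O4-O7 is half changed at 31% of the stretch of the path in which the bonds change, and S9-O4 is half changed at 42% of that stretch. Now the proton H4: H4-O1 is half changed at 90% of that stretch, and O4-H4 is half changed at 93% of that stretch. Along the path H4-O1 and O4-H4 change together.

What shape does the path take? The blind forecast that the path would run in one stage does not hold: the path runs in two stages through a single transition state, with no minimum between them.

Check S9-O4 and O4-O7 again: once 77% of the stretch of the path in which the bonds change lies behind, the electronic energy at B3LYP-D3(BJ)/def2-SVP in the gas phase has come to 5.9 kcal/mol below the complex of the two partners; S9-O4 measures 1.66 Å (bond order 0.93), H4-O1 measures 1.70 Å (0.20), O4-H4 measures 1.06 Å (0.64), O4-O7 measures 2.30 Å (0.06).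

At 77% of that stretch the path is not yet at its end: the energy there lies 38.3 kcal/mol above the minimum at the product end of the path. The step has a reaction energy of -44.2 kcal/mol at B3LYP-D3(BJ)/def2-SVP in the gas phase, in electronic energy, between the minima at the two ends of the path. Oxidised sulfur needs a larger basis than def2-SVP. For steps of this kind the more reliable ωB97M-V/def2-TZVP puts the reaction energy about 10 kcal/mol lower than B3LYP-D3(BJ)/def2-SVP does, which would make it about -54 kcal/mol for this step.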